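Let us begin with what stands on the board, and read the two molecules atom by atom. The alkyne is `C[Si](C)(C)[C:9]#[CH:7]`. C9 carries the trimethylsilyl group, with silicon bonded straight to it, and C7 carries a hydrogen. The other molecule is `[N-:8]=[N+:2]=[O:6]`, a chain of three atoms: N2 in the middle with a formal plus charge, N8 at one end with a formal minus charge, and O6 at the other end.

The chain has two different ends and the alkyne has two different carbons. Each end of the chain has to find a carbon, and there are two ways to pair them. One pairing joins O6 to C7 and N8 to C9, as in `[N-:8]=[N+:2]=[O:6].C[Si](C)(C)[C:9]#[CH:7]>>C[Si](C)(C)[c:9]1[n:8][n:2][o:6][cH:7]1`. The new bonds are O6-C7 and N8-C9, and the ring that closes is `C[Si](C)(C)c1conn1`, with the silyl-bearing carbon bonded to nitrogen. We call this the substituted carbon at nitrogen path. The other pairing swaps the partners, as in `[N-:8]=[N+:2]=[O:6].C[Si](C)(C)[C:9]#[CH:7]>>C[Si](C)(C)[c:9]1[o:6][n:2][n:8][cH:7]1`. Here O6-C9 forms and N8-C7 forms, and the ring is `C[Si](C)(C)c1cnno1`, with the silyl-bearing carbon bonded to oxygen. That is the substituted carbon at oxygen path. Both products are rings of the same five atoms; they differ in which atom sits next to the silyl-bearing carbon.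

What do the drawings lead one to expect? The forecaster reasoned that N8 would be the nucleophilic end of the chain and O6 the electrophilic end, which is probably mistaken: in nitrous oxide the oxygen is normally the nucleophilic end and the terminal nitrogen the electrophilic one. The forecaster thought that silicon would stabilize negative charge on C9, the carbon it is attached to. From those premises it reasoned that N8 attacking C7 would place the developing negative charge on C9. It argued that O6 would then close onto C9. The forecaster thought that the silyl group would tolerate cationic character on C9 as well. For the reverse pairing, the forecaster judged that negative charge would sit on C7 with no help from silicon. The forecaster expected that the substituted carbon at oxygen path would have the lower barrier.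

Unless something else is named, barriers are counted from the separated molecules and given in electronic energy, in the gas phase, at ωB97M-V/def2-TZVP//B3LYP-D3(BJ)/def2-SVP. On the question of the two barriers, the blind forecast that the substituted carbon at oxygen path would have the lower barrier does not hold: the barrier in electronic energy above the separated molecules at ωB97M-V/def2-TZVP//B3LYP-D3(BJ)/def2-SVP in the gas phase on the substituted carbon at nitrogen path, 26.6 kcal/mol, and that on the substituted carbon at oxygen path, 27.1 kcal/mol, are about the same.

We write the gap itself beside those two heights. The barrier in electronic energy above the separated molecules at ωB97M-V/def2-TZVP//B3LYP-D3(BJ)/def2-SVP in the gas phase of the substituted carbon at oxygen path and that of the substituted carbon at nitrogen path lie 0.5 kcal/mol apart, which counts as about the same. The substituted carbon at nitrogen path and the substituted carbon at oxygen path lie too close to name a winner.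

How do the two transition states compare, then? We need our measures on the board before we speak of bonds and charges: the charges are IAO charges and the bond orders are of Wiberg's kind, in the IAO basis, at B3LYP-D3(BJ)/def2-SVP. As for the position along each path, the transition state is early in both paths. The two paths are about the same in the mean share of their change in bond order that the two forming bonds have made, the charge on O6 and the charge on N8, all at the transition state.

Where do the two structures part company? The measure to look at next is the synchronicity. The synchronicity at the transition state of the substituted carbon at nitrogen path, 0.90, is larger than that at the transition state of the substituted carbon at oxygen path, 0.78.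

And the two alkyne carbons at the saddle point? On the one path we read C7 with a charge of -0.13 e at the transition state of the substituted carbon at nitrogen path beside C9 with a charge of -0.31 e. On the substituted carbon at oxygen path we read C9 with a charge of -0.26 e at the transition state of the substituted carbon at oxygen path beside C7 with a charge of -0.17 e.

Now the two finished rings. The reaction energy in electronic energy between the separate, relaxed molecules of the two sides at ωB97M-V/def2-TZVP//B3LYP-D3(BJ)/def2-SVP in the gas phase on the substituted carbon at nitrogen path, -39.4 kcal/mol, and that on the substituted carbon at oxygen path, -40.3 kcal/mol, are about the same.

One more pair of barriers belongs on the board. The barrier in electronic energy above the separated molecules at B3LYP-D3(BJ)/def2-SVP in the gas phase on the substituted carbon at nitrogen path, 21.1 kcal/mol, and that on the substituted carbon at oxygen path, 20.6 kcal/mol, are about the same.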